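What can be read off the drawing alone? The reactant `C[N:5]1[CH2:7]C(O)[CH2:6]1` is a saturated ring of four atoms. N5 carries a methyl group and sits between the two methylene carbons C6 and C7. The fourth ring atom, opposite N5, bears a hydroxyl group. With labels the step is `C[N:5]1[CH2:7]C(O)[CH2:6]1>>C[N+:5]1=[CH:6]C(O)[CH-:7]1.[H][H]`. C6-H6 breaks, C7-H7 breaks, and H7-H6 forms as a molecule of hydrogen leaves. C6 and C7 are not joined to each other, so the drawing can put no double bond between them. The product `C[N+:5]1=[CH:6]C(O)[CH-:7]1` is drawn with a positive N5 doubly bonded to C6 and a negative charge on C7. The five reacting atoms H6, C6, N5, C7 and H7 close a ring at the transition state.

What would one guess with nothing but these structures? The forecaster pictured H6 leaving as a hydride and H7 as a proton. It reasoned that such a pairing with nothing to assist it should cost a great deal. The forecaster judged that the charged product should stand high above the reactant, and it reasoned that this would push the barrier up further and make the transition state late. The forecaster expected C6-H6 to stretch first under a push from N5, and it thought that H7-H6 would develop only once both hydrogens were largely detached. It expected a single passage with no intermediate.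

A sceptic needs conventions settled ahead of any number. On the energies, the level is B3LYP-D3(BJ)/def2-SVP in the gas phase and the energies are given in electronic energy, unless something else is named; a barrier is counted from the minimum at the reactant end of the path. On the bonding measures, charges are IAO charges and bond orders are Wiberg bond orders in the IAO basis.

Where do the two hydrogens stand near the start of the stretch, and what has been paid there? The calculation gives that at 3% of the stretch of the path in which the bonds change the electronic energy at B3LYP-D3(BJ)/def2-SVP in the gas phase is 30.2 kcal/mol above the minimum at the reactant end of the path, with H7-H6 at 1.62 Å (bond order 0.04), C7-H7 at 1.23 Å (0.87), C6-H6 at 1.22 Å (0.87).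

The thing to watch next is the pair of carbon-hydrogen distances, side by side, against the distance between the two hydrogens. As for the midpoints of the two breaking bonds, C6-H6 reaches half of its change at 34% of the stretch of the path in which the bonds change, and C7-H7 reaches half of its change at 34% of that stretch. For the forming bond the calculation gives that H7-H6 reaches half of its change at 37% of that stretch. On the sequence: the blind forecast that C6-H6 would change before H7-H6 along the path does not hold: along the path C6-H6 and H7-H6 change together.

Where on this stretch is the top? The calculation finds that the transition state lies at 52% of the stretch of the path in which the bonds change. On its position: the blind forecast that the transition state would be late holds: judged by how far the bond changes have come, the transition state is late.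

How high is that top? The path's own level gives an 81.3 kcal/mol barrier in electronic energy above the minimum at the reactant end of the path at B3LYP-D3(BJ)/def2-SVP in the gas phase. A second level on the same geometries gives an 85.9 kcal/mol barrier in electronic energy above the minimum at the reactant end of the path at ωB97M-V/def2-TZVP//B3LYP-D3(BJ)/def2-SVP in the gas phase. On the height: the blind forecast of 108.0 kcal/mol for the barrier in electronic energy above the minimum at the reactant end of the path at B3LYP-D3(BJ)/def2-SVP in the gas phase came out 26.7 kcal/mol too high.

Is there a second event hidden beyond the top? On the form of the path: the blind forecast that the path would run in one stage holds: the path runs in one stage.

What remains to inspect is the far end, where the hydrogen molecule and the ring should be looked at separately. There the calculation gives that at 99% of the stretch of the path in which the bonds change the electronic energy at B3LYP-D3(BJ)/def2-SVP in the gas phase is 78.1 kcal/mol above the minimum at the reactant end of the path, with H7-H6 at 0.78 Å (bond order 0.92), C7-H7 at 2.40 Å (0.05), C6-H6 at 2.34 Å (0.06).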